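`C=C/[CH:2]=[N+:7](\C)[CH2-:4].N#CC[CH:1]=[CH2:6]>>C=C[C@@H:2]1[N:7](C)[CH2:4][CH2:6][C@@H:1]1CC#N`

`C/[N+:7]([CH2-:4])=[CH:2]\[C:3](C)=O.N#CC[CH:1]=[CH2:6]>>C[N:7]1[CH2:4][CH2:6][C@H:1](CC#N)[C@@H:2]1[C:3](C)=O`

One class holds both reactions shown: taken from left to right as drawn, either one is a 1,3-dipolar cycloaddition of an azomethine ylide to an alkene.

The single change between the two structures is the group on C2: a vinyl group in the vinyl member, and an acetyl group, bound through its carbonyl carbon C3, in the acetyl member. Two molecules stand on the left-hand side of each reaction. One is the azomethine ylide, with C2, N7 and C4 in a row, a double bond C2-N7, a formal positive charge and a methyl group on N7, and a formal negative charge on the methylene carbon C4. The other is an alkene with the double bond C1-C6 and a cyanomethyl group on C1. One neutral molecule stands on the right-hand side, with a five-membered ring of N7, C4, C6, C1 and C2. In both members, two bonds form: C2-C1 and C4-C6 are new and close the ring. C1-C6 and C2-N7, double on the left-hand side, are single on the right-hand side, and the formal charges on N7 and C4 are gone. No pair of atoms bonded on the left-hand side is unbonded on the right-hand side. The changed group sits directly on C2, an atom whose bonds change, at the end of the ylide on the left-hand side and on the ring carbon between N7 and C1 on the right-hand side.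

Lower means more negative or less positive, and a lower member is named only where the two differ by more than 1.0 kcal/mol; reactants and products keep the structures optimised at B3LYP-D3(BJ)/def2-SVP, where their harmonic frequencies are computed as well; what is compared throughout is the reaction energy at B3LYP-D3(BJ)/def2-SVP in the gas phase; a reaction energy is, for both members, the difference between the separate, relaxed molecules of the two sides, left-hand side subtracted from right-hand side; each free energy is that of ideal gases at 1 atm and 298.15 K; where two molecules become one, the free motion of two is traded for vibration in one, and the entropy so lost puts the reaction energy in free energy above the electronic one.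

The vinyl member's reaction energy in electronic energy amounts to -62.1 kcal/mol, the acetyl member's to -54.7 kcal/mol: the vinyl member is lower in reaction energy by 7.4 kcal/mol.

In free energy, -43.7 kcal/mol is computed as the reaction energy of the vinyl member, -36.4 kcal/mol as that of the acetyl member; the two differ by 7.3 kcal/mol, with the vinyl member the lower.

Run the acetyl member's reaction forwards and the vinyl member's backwards, on paper: the energy of that exchange is the acetyl member's reaction energy less the vinyl member's.

The vinyl member's reaction energy shifts by +18.4 kcal/mol between electronic energy and free energy; the acetyl member's shifts by +18.3 kcal/mol; with its sign, the difference is +7.4 kcal/mol before and +7.3 kcal/mol after the change, 0.1 kcal/mol apart.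

For this class the count runs over 381 pairs, which draw on 354 reactions: signs aside, the median is 18.6 kcal/mol for a reaction energy's shift and 0.5 kcal/mol for a difference's change, and 1.0 kcal/mol bounds the change in eight pairs out of ten; a lower member can be named in electronic energy in 298 pairs: in free energy the same member is lower in 278, the other in none, and the call is too close in 20; this pair was itself counted.

For a pair of the class that was not counted, no correction is applied: the difference in electronic energy is taken over in free energy, and eight times out of ten that misses by 1.0 kcal/mol or less; the lower member stays the lower in 278 of 298 pairs that can be ranked; single reaction energies are shifted at least twice as much, 18.6 kcal/mol against 0.5 kcal/mol in the median; what is measured is the change of the kind of energy, not the error of the harmonic treatment.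

This pair's own difference changes by 0.1 kcal/mol between the two settings, within the rule's 1.0 kcal/mol; in electronic energy as in free energy, the lower reaction energy belongs to the vinyl member.

How often such an estimate holds was counted on some computed cases of the class; for further cases it may hold less often.

With the geometries unchanged, a better level, ωB97M-V/def2-TZVP, gives electronic reaction energies of -70.7 kcal/mol for the vinyl member and -61.1 kcal/mol for the acetyl member.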